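`[Rh+2:3]<-1<-2<-3<-4([O:6]C(=[O:2])C(C)(C)C)(<-[n:5]5cc6[nH]ncc6cc5-c5[cH:4]c(NS(c6ccccc6)(=O)=O)c(nc5)Cl)<-[c]5(C)[c]4(C)[c-]1(C)[c]2(C)[c]35C`

How high is the barrier when this rhodium complex gives up H4 from C4? Here is the step, start to end: `[Rh+2:3]<-1<-2<-3<-4([O:6]C(=[O:2])C(C)(C)C)(<-[n:5]5cc6[nH]ncc6cc5-c5[cH:4]c(NS(c6ccccc6)(=O)=O)c(nc5)Cl)<-[c]5(C)[c]4(C)[c-]1(C)[c]2(C)[c]35C>>[Rh+2:3]<-1<-2<-3<-4<-5([c:4]6c(c(Cl)ncc6-c6[n:5]5cc5c(c6)cn[nH]5)NS(c5ccccc5)(=O)=O)(<-[c]5([c]4([c-]3([c]2([c]51C)C)C)C)C)<-[O:6]=C([OH:2])C(C)(C)C`. Arrows mark ligand atoms that lend electrons to the metal, and arrows from neighbouring carbons stand for one side-on hold. The structures and energies come from OrbMol v2 (a neural network potential). The ligands on Rh3 at the start include pentamethylcyclopentadienyl and pivalate. Rh3 also holds N5, the nitrogen of a pyridine ring fused to a pyrazole, and that ring carries a chloropyridine ring in which C4 sits between the ring junction and the carbon bearing the sulfonamide. What happens here is a carbon-hydrogen cleavage at rhodium in which a bound carboxylate takes the hydrogen. As drawn, Rh3-C4 and H4-O2 form, and C4-H4 breaks. The system carries a single positive charge in all, and no counterion was included. The start is the form with one carboxylate arm free, and the cost of reaching it from the chelate is left out.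

The forecaster was given a note on the starting form, the drawing and the kind of step, and no number. It read Rh3 as a crowded cationic centre with the free carbonyl oxygen O2 as internal base, and it pictured a concerted cyclic deprotonation in which the metal accepted C4 as O2 took H4. The electron-poor chloropyridine ring made H4 fairly acidic and promised a strong metal-carbon bond, while the strongly basic pivalate and the cationic metal helped pull the barrier down. Against that, closing the metallacycle had to force the two rings toward coplanarity and push the bulky sulfonamide at the methylated ring, and a hydrogen bond from the sulfonamide to the pivalate might stabilise the start, which led it to settle on a moderate barrier. For the end it weighed the strong metal-aryl bond against a weakly held neutral acid and a strained metallacycle, allowed some compensation from a hydrogen bond, and called the step slightly uphill. It pictured a saddle point late in metal-carbon bonding, with Rh3-C4 almost formed but stretched by crowding, C4-H4 clearly elongated and the proton roughly midway in transfer.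

Now for the calculation. OrbMol v2 aims to copy ωB97M-V/def2-TZVPD; a small network trained at that level on similar steps corrected its electronic energies. The electronic energies hold no zero-point energy, and a hydrogen moves in this step. The measure is gas-phase electronic energy, from the starting minimum. The path climbs to a saddle point 9.3 kcal/mol above the start. The barrier rests on one initial conformer. The forecast of 20.0 kcal/mol for the barrier was 10.7 kcal/mol too high. The step ends 8.9 kcal/mol below its start. The guess of 4.0 kcal/mol for end minus start ended up 12.9 kcal/mol too high.

On to the geometry. Rh3-C4 passes from 2.71 Å through 2.27 Å at the top of the barrier to 2.06 Å. On Rh3-C4 at the transition state the forecaster gave 2.24 Å, which is 0.03 Å too short. In the starting form C4-H4 is 1.09 Å, at the top of the barrier 1.33 Å. The guess for C4-H4 at the saddle, 1.36 Å, lay 0.03 Å too long. H4-O2 is 1.32 Å at the top of the barrier and 0.98 Å in the final form. At the top of the barrier the angle C4-H4-O2 comes to 162°. Rh3-O6 runs from 2.04 Å through 2.09 Å at the top of the barrier to 2.16 Å. Rh3-N5 moves from 2.12 Å through 2.11 Å at the top of the barrier to 2.10 Å. At the top of the barrier the angle N5-Rh3-C4 is 76°, in the final form 79°.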